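Notes to self on one hydrogen shift. The forecaster could see the two structures, the bonds that change, the level, the medium and the question asked, and it could see no number from the calculation.

The step as drawn: `COc1cccc(/[N:9]=[CH:2]/[CH:7]=[CH:8]\[CH3:3])c1>>COc1cccc([NH:9]/[CH:2]=[CH:7]\[CH:8]=[CH2:3])c1`. As drawn, from left to right, this step is a [1,5] sigmatropic shift of hydrogen from a methyl group, cis to the imine carbon and facing the lone pair of nitrogen, to the nitrogen of a 1-azadiene, giving a dienamine.

Reading the structures: H3 starts on the methyl carbon C3 and ends on N9, at the other end of the chain C3, C8, C7, C2, N9. H3-N9 forms and H3-C3 breaks. In the chain, C3-C8 rises to a double bond, C7-C2 rises to a double bond, C8-C7 drops to a single bond and C2-N9 drops to a single bond. N9 carries the aryl ring, and the methoxy group stands meta to nitrogen on that ring.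

The forecaster reasoned that the hydrogen would be bound to both chain ends at once in a single cyclic transition state. It reasoned that this would be costly because a strong carbon-hydrogen bond would have to stretch before the new bond to nitrogen could compensate. The forecaster argued that the chain would also have to fold into a cyclic arrangement. Some relief should come from nitrogen, which the forecaster judged a better hydrogen acceptor than carbon. The forecaster thought that the nitrogen lone pair, conjugated in the product with the diene and the aryl ring, would stabilize the transition state somewhat. The forecaster assumed that the remote methoxy group would add little. Its figure for the barrier would come out of this balance of cost and relief. The forecaster pictured H3-C3 as stretched beyond its normal length and H3-N9 as still noticeably longer than a normal bond of its kind. The hydrogen should sit nearly midway, and the transition state should be central.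

Now the calculation. How high is the climb? Unless something else is named, barriers are counted from the minimum at the reactant end of the path and given in electronic energy, in the gas phase, at ωB97X-D/def2-SVP//B3LYP-D3(BJ)/def2-SVP. For this shift, the calculation gives a barrier that comes to 26.3 kcal/mol in electronic energy above the minimum at the reactant end of the path at ωB97X-D/def2-SVP//B3LYP-D3(BJ)/def2-SVP in the gas phase. The blind forecast of 33.0 kcal/mol for the barrier in electronic energy above the minimum at the reactant end of the path at ωB97X-D/def2-SVP//B3LYP-D3(BJ)/def2-SVP in the gas phase turned out 6.7 kcal/mol too high.

Past the top, the path ends with a -0.3 kcal/mol reaction energy in electronic energy between the minima at the two ends of the path at ωB97X-D/def2-SVP//B3LYP-D3(BJ)/def2-SVP in the gas phase. Along the path the bonds change in one stage.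

Next, the saddle point itself, which carries a single imaginary frequency of 1839i cm-1. H3-N9 makes up 53% of the stretching of the two forming and breaking bonds in the imaginary mode, and H3-C3 makes up 47% of the stretching of the two forming and breaking bonds in the imaginary mode.

Lengths, starting on the carbon side. The departing hydrogen begins with H3-C3 at 1.10 Å at the reactant end of the path, and the optimised saddle has H3-C3 at 1.39 Å at the transition state. The forecast of 1.40 Å for H3-C3 turned out 0.01 Å too long, which counts as a hit.

On the nitrogen side, the new bond settles at H3-N9 at 1.01 Å at the product end of the path, and the path passes through H3-N9 at 1.34 Å at the transition state. The forecast of 1.30 Å for H3-N9 turned out 0.04 Å too short, which counts as a hit.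

For the electronic side of the same structure, one definition for these notes: by bond order is meant the Wiberg bond order in the IAO basis, by charge the IAO charge, at B3LYP-D3(BJ)/def2-SVP. The migrating hydrogen has a charge of 0.16 e on H3 at the reactant end of the path, then a charge of 0.21 e on H3 at the transition state. Its starting carbon has a charge of -0.39 e on C3 at the reactant end of the path, then a charge of -0.45 e on C3 at the transition state. Its destination has a charge of -0.27 e on N9 at the reactant end of the path, then a charge of -0.24 e on N9 at the transition state.

What does the chain look like at the top? The computed structure has a C3-C8 bond order of 1.35 and a C7-C2 bond order of 1.35. Beside these stand a C8-C7 bond order of 1.48 and a C2-N9 bond order of 1.50.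

And the two bonds to the hydrogen? The same structure has an H3-N9 bond order of 0.43 and an H3-C3 bond order of 0.45. H3-N9 has covered 48% of the way to its product bond order, and H3-C3 has covered 52% of the way to its product bond order. The two forming and breaking bonds have made 50% of their change in bond order on average. The blind forecast that the transition state would be central holds: the transition state is central.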